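What stands between the radical carbon of this aryl ring and the terminal alkene carbon of its allyl group? The step is drawn as `c1ccccc1C[C@H](O)CC(=O)CCc1cc(C(C)C)c(OC[CH:6]=[CH2:9])[c:3]c1C>>C(CC(C[C@@H](O)Cc1ccccc1)=O)c1c([c:3]2c(c(C(C)C)c1)OC[CH:6][CH2:9]2)C`. The step is a closure of a six-membered ring by an aryl radical onto an allyl group. In the reactant C3 is the radical carbon of the benzene ring that bears the allyl group. One ring neighbour of C3 bears a methyl group and the other bears the oxygen of the allyl group. That oxygen is joined to a methylene group, which is bonded to C6, and C6 is double-bonded to the terminal carbon C9. An isopropyl group stands on the ring carbon at the other side of the oxygen-bearing carbon. As drawn, C9-C3 forms and no bond breaks, while C9-C6 becomes single. In the product the unpaired electron lies on C6, inside the new ring. How long is the new bond at the transition state, and how much has the double bond stretched there? The computation shows C9-C3 of length 2.30 Å in the transition state and C9-C3 at 1.51 Å at the path's product end. For the double bond, the three structures show a C9-C6 distance of 1.32 Å at the reactant end, C9-C6 at 1.35 Å in the transition state and C9-C6 at 1.48 Å at the product end. How high does the barrier lie, and where does the step end? Here, gas-phase electronic energy is meant, measured from the path's first minimum. OrbMol v2 (a neural network potential) provided both energies and geometries. The ring closure has a barrier that comes to 8.6 kcal/mol. The step as a whole has a reaction energy that comes to -36.5 kcal/mol between the two end minima. The barrier rests on a single starting conformer. The potential imitates ωB97M-V in def2-TZVPD.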